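A: In `CN1[CH2:5][CH:2]=[C:3](C2CCC2)[CH2:7]1>>Cn1[cH:5][cH:2][c:3](C2CCC2)[cH:7]1.[H][H]`, the cyclobutyl group sits on C3, one of the two alkene carbons, and C2, the other one, carries a single hydrogen. The ring nitrogen bears a methyl group and is bonded to C5 and C7, two methylene carbons. Each of these stands next to an alkene carbon: C5 is bonded to C2, and C7 to C3.

B: The substituted end of the alkene lies beside C7 and the unsubstituted end beside C5. What leaves the ring?

A: Two hydrogens, one from each methylene carbon: H5 from C5 and H7 from C7. Each of those carbons keeps its other hydrogen. The two departing atoms end up bonded to each other as a hydrogen molecule, the second product.

B: Does any other species stand on the left of the arrow to take them up?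

A: None. The ring compound is the only reactant.

B: And the carbon skeleton? Which bonds change there?

A: The ring keeps its five atoms, and the methyl and cyclobutyl groups stay on the atoms that carry them. C2-C3, the one double bond of the reactant, drops to a single bond. C5-C2 rises to a double bond, and C3-C7 rises to a double bond as well.

B: One double bond gives way to two, and the nitrogen lies between the two carbons that lost a hydrogen. The product is a pyrrole with the methyl group on nitrogen and the cyclobutyl group on C3. Does all of this pass through one saddle point?

A: Yes. H5-C5 and C7-H7 break and H5-H7 forms in the same step.

B: How high does that saddle point stand?

A: Each number in a solvent rests on single points at the gas-phase geometries, in electronic energy at B3LYP-D3(BJ)/def2-SVP, and is set against the gas phase; the barrier is counted from the minimum at the reactant end of the path; up to 0.5 kcal/mol counts as about the same.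

B: The calculation gives this step a barrier of 46.2 kcal/mol in the gas phase.

A: In the conductor-like model acetonitrile lowers the barrier by 1.3 kcal/mol and toluene lowers it by 0.7 kcal/mol.

B: In SMD acetonitrile lowers the barrier by 1.1 kcal/mol and toluene lowers it by 0.3 kcal/mol: the second counts as about the same as in the gas phase.

A: For each solvent the two continuum models, the conductor-like one and SMD, give barriers within 0.5 kcal/mol of each other.

B: Charges are IAO charges.

A: The named atoms as drawn are the ring carbons C5, C2, C3 and C7 and the hydrogens H5 and H7: H5-C5 and C7-H7 break, H5-H7 forms, C5-C2 and C3-C7 each rise to a double bond, and C2-C3 drops to a single bond.

B: The named atoms bear 0.19 e less charge, whatever its sign, at the transition state than at the reactant end of the path.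

A: Take 100 steps computed alike whose named atoms bear over 0.10 e less charge, signs aside, at the transition state: acetonitrile in the conductor-like model lowers the barrier in 31 of them, leaves it about the same in 36 and raises it in 33; this step is among the 31 with the lower barrier; in SMD acetonitrile lowers this step's barrier.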